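`C[CH3:5].[H]/[N:2]=[N+:4](\[C@@H](C)N)[C-:6]=C`

The ring to keep in view has five reacting atoms at the saddle point, C5, H5, N2, N4 and C6, and it belongs to this step: `C[CH3:5].[H]/[N:2]=[N+:4](\[C@@H](C)N)[C-:6]=C>>C=[C:6]([N:4](C(C)N)[NH2:2])[CH2:5]C`. The bonds that change in this step: a carbon-carbon bond forms, a hydrogen-nitrogen bond forms, a carbon-hydrogen bond breaks and a nitrogen-nitrogen double bond becomes a single bond; the members of its class, steps that start from two molecules, drawn from a public data set and recomputed here, share this pattern. In the steps of one class the same bonds change and the same ones share an atom; the members have at most 9 non-hydrogen atoms.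

One molecule is ethane, `C[CH3:5]`: two methyl carbons joined to each other, with C5 as the carbon that carries H5. Nothing sits on C5 beyond hydrogens and the other carbon. The second molecule, `[H]/[N:2]=[N+:4](/[C-:6]=C)[C@@H](C)N`, is a small open chain with formal charges on neighbouring atoms: N4 carries the plus, C6 the minus. N2 is a terminal nitrogen with one hydrogen of its own, double-bonded to N4. N4 has two further neighbours: C6, and a stereocentre carbon that bears a methyl group, an amino group and a hydrogen. C6 has no hydrogen, and it is double-bonded to a terminal methylene carbon.

On the ethane side, C5-H5 breaks. H5 goes to N2, where N2-H5 forms, and C5 goes to C6, where C5-C6 forms as the new carbon-carbon bond. N4-N2 drops to a single bond. New in the product, `C=[C:6]([CH2:5]C)[N:4]([NH2:2])C(C)N`: C6 now bears an ethyl group, and N2 is an amino end with two hydrogens, the former H5 among them. The formal charges at N4 and C6 are gone.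

The two barriers are taken from the separated molecules; one level serves throughout, B3LYP-D3(BJ)/def2-SVP, for geometries and harmonic frequencies too; free energies are for ideal gases at 1 atm each, 298.15 K; in this class two molecules meet at the saddle point. To reach a free energy of activation the electronic barrier is corrected for zero-point energy, for thermal enthalpy and, through minus the temperature times its change, for entropy. A correction of +9.0 kcal/mol leads from this step's barrier of 25.8 kcal/mol in electronic energy to 34.8 kcal/mol in free energy. By itself the entropy term is +11.1 kcal/mol: two molecules that moved freely are one unit at the saddle point, and that motion is now vibration. Among 36 steps of this class the correction runs from +8.4 kcal/mol to +10.7 kcal/mol in four cases of five, with +9.2 kcal/mol as its median; the step told here lies inside that range. To estimate a further step of this class, add 9.2 kcal/mol to its electronic barrier and expect to be within 1.5 kcal/mol, as for at least four in five counted steps. Here: 35.0 kcal/mol by the sum, 34.8 kcal/mol by the calculation: 0.2 kcal/mol apart, inside the margin.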